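`Fc1ccc([C:6]#[N+:1][O-:9])cc1.C[C:3](F)=[CH2:4]`

Two bonds have to be made in this step: C6-C4 forms between the carbon of the nitrile oxide and the methylene end of the alkene, and O9-C3 forms between the terminal oxygen and the alkene carbon that bears the methyl group and the fluorine. Nothing is broken outright. As drawn, C6-N1 goes from a triple to a double bond, and C4-C3 drops to a single bond. The reactants are `Fc1ccc([C:6]#[N+:1][O-:9])cc1`, in which C6 is attached to a para-fluorophenyl ring, and `C[C:3](F)=[CH2:4]`; the product is `C[C@:3]1(F)[O:9][N:1]=[C:6](c2ccc(F)cc2)[CH2:4]1`, a ring of five members in which C3 has become a stereocentre carrying oxygen, fluorine, methyl and the C4 methylene group. At the saddle point the reacting atoms C6, N1, O9, C3 and C4 form a ring of five atoms.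

The saddle point and the minima on both sides of it were optimised at B3LYP-D3(BJ)/def2-SVP, and every other level discussed below is a single point on those geometries. What remains open for a case of this kind is easily put. How high is the barrier at the geometry's own level? What do the other three levels give for the very same structures? And by how much does each of them differ from the geometry's own level?

A convention is needed before any energy is quoted: the level is B3LYP-D3(BJ)/def2-SVP in the gas phase and the energies are given in electronic energy, unless something else is named; a barrier is counted from the separated molecules. For the approach of the two molecules to the saddle point, the calculation finds a 9.8 kcal/mol barrier in electronic energy above the separated molecules at B3LYP-D3(BJ)/def2-SVP in the gas phase. With the basis set kept and the functional exchanged, the single points yield a 10.3 kcal/mol barrier in electronic energy above the separated molecules at PBE0-D3(BJ)/def2-SVP//B3LYP-D3(BJ)/def2-SVP in the gas phase. The third level in the series returns a 14.7 kcal/mol barrier in electronic energy above the separated molecules at ωB97M-V/def2-TZVP//B3LYP-D3(BJ)/def2-SVP in the gas phase. The fourth level provides a 15.1 kcal/mol barrier in electronic energy above the separated molecules at ωB97X-D/6-311+G(d,p)//B3LYP-D3(BJ)/def2-SVP in the gas phase.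

The reaction energies are taken in the same order. The geometry's own level has a reaction energy in electronic energy between the separate, relaxed molecules of the two sides at B3LYP-D3(BJ)/def2-SVP in the gas phase that comes to -51.0 kcal/mol. Next comes a reaction energy in electronic energy between the separate, relaxed molecules of the two sides at PBE0-D3(BJ)/def2-SVP//B3LYP-D3(BJ)/def2-SVP in the gas phase that comes to -57.5 kcal/mol. Then there is a reaction energy in electronic energy between the separate, relaxed molecules of the two sides at ωB97M-V/def2-TZVP//B3LYP-D3(BJ)/def2-SVP in the gas phase that comes to -58.1 kcal/mol. The series closes with a reaction energy in electronic energy between the separate, relaxed molecules of the two sides at ωB97X-D/6-311+G(d,p)//B3LYP-D3(BJ)/def2-SVP in the gas phase that comes to -54.6 kcal/mol.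

There remain the shifts of the barrier against the geometry's own level. Going from B3LYP-D3(BJ)/def2-SVP to PBE0-D3(BJ)/def2-SVP//B3LYP-D3(BJ)/def2-SVP, in electronic energy in the gas phase, moves the barrier, counted from the separated molecules, by 0.5 kcal/mol, which counts as about the same. Going from B3LYP-D3(BJ)/def2-SVP to ωB97M-V/def2-TZVP//B3LYP-D3(BJ)/def2-SVP, in electronic energy in the gas phase, raises the barrier, counted from the separated molecules, by 4.9 kcal/mol. Going from B3LYP-D3(BJ)/def2-SVP to ωB97X-D/6-311+G(d,p)//B3LYP-D3(BJ)/def2-SVP, in electronic energy in the gas phase, raises the barrier, counted from the separated molecules, by 5.3 kcal/mol.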